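Let us put the step on the board: `c1(ccc2c(cccc2)c1)C1=NN([C@@H](C1)c1ccccc1)C[CH:7]=[O:4].[OH:6][C:9](=O)[C@H]1[N:2](CCC1)/[CH:5]=[CH:1]/C>>c1ccc2cc(ccc2c1)C1=NN([C@@H](C1)c1ccccc1)C[C@H:7]([OH:4])[C@H:1](/[CH:5]=[N+:2]1\[C@@H](CCC1)[C:9](=O)[O-:6])C`. We read the left side. C7 is an aldehyde carbon, double-bonded to O4, and a methylene group joins it to a ring nitrogen of the substrate. That ring has five members and holds two adjacent nitrogens, with a phenyl group and a naphthyl group on its carbons. In the propanal proline enamine, C1 bears a methyl group and is double-bonded to C5, and C5 is bonded to the ring nitrogen N2. The carboxylic acid group sits on the ring carbon next to N2, with C9 as its carbon and H6 on O6.

Now the right side. C7-C1 is a new bond, O4-H6 forms, and H6-O6 breaks. C5-C1 falls to a single bond, N2-C5 becomes double, and O4-C7 falls to a single bond. The product as drawn carries a positive charge on N2 and a negative charge on O6. As drawn, the step is an addition of a proline enamine to an aldehyde.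

How high does the saddle point of this step stand? How far does that height move with the kind of energy, and how far with the zero of the count? For the numbers, the zero is the separate molecules, with gas-phase electronic energy, unless noted. A neural network potential named OrbMol v2 supplied both energies and geometries.

We take the bare electronic energy as our base, where the computation gives a barrier of 3.0 kcal/mol in electronic energy above the separate molecules. The barrier rests on a single starting conformer.

The next kind of energy on our board is free energy. In the treatment of low modes after Grimme, each vibration's entropy lies between that of a harmonic oscillator and that of a free rotor, the softer the vibration the closer to the rotor, while zero-point energy and enthalpy stay harmonic. In free energy the step has a barrier of 19.3 kcal/mol in free energy (1 atm, 298 K, Grimme's treatment of low modes) above the separate molecules. In free energy, the barrier counted from the separate molecules is 16.3 kcal/mol above its value in electronic energy.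

From where is the barrier counted? We have two zeros on the board: the two partners apart, and the two partners in contact as one minimum. The second zero gives a barrier of 12.4 kcal/mol in electronic energy above the complex of both partners. From the complex of the two partners the electronic barrier is 9.4 kcal/mol higher than from the separated molecules. In free energy the second zero gives a barrier of 13.6 kcal/mol in free energy above the complex of both partners.

Where does the step lead? The step has a reaction energy that comes to -4.9 kcal/mol in electronic energy between the path's two minima (a count that starts at the reactant complex). The potential aims to copy ωB97M-V in def2-TZVPD. To agree with DFT on like steps, the energy of the saddle point was lowered by three tenths of a kcal/mol. Zero-point energy is not part of the electronic energies, and a hydrogen moves in this step.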